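What happens to the bonds of this ester when it loses acetic acid, and how high is the barrier of the step?

Look at what stands on the reacting atoms in the drawing: `C[C:4](=[O:3])[O:6][CH2:2][CH2:5]c1cccc(C#N)c1>>C[C:4]([OH:3])=[O:6].N#Cc1cccc([CH:5]=[CH2:2])c1`.

The step drawn here, read from left to right, is an ester pyrolysis (syn elimination of an acid from a carboxylic or carbonic ester).

The reactant is an acetate ester of a two-carbon chain that ends on a benzene ring. C4 is the carbonyl carbon: it bears a methyl group, a double bond to O3 and a single bond to O6. O6 links C4 to the methylene carbon C2. C2 is joined to C5, a second methylene carbon, and C5 bears the benzene ring and two hydrogens, one of them H5. On that ring the cyano group stands meta to the chain, with one ring carbon between the carbon that bears it and the carbon that bears C5. The methyl group, the ring and the cyano group hold none of the bonds that change.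

Now the bonds. H5 leaves C5 for the carbonyl oxygen: H5-C5 breaks and H5-O3 forms. C2-O6 breaks as well, and that parts the chain from the ester oxygen. C5-C2 rises to a double bond. O6-C4 rises to a double bond, and C4-O3 drops to a single bond. At the saddle point the reacting atoms H5, O3, C4, O6, C2 and C5 form a ring of six atoms.

The step gives two molecules. One is acetic acid, with O6 as its carbonyl oxygen and O3 as its hydroxyl oxygen. The other carries a new vinyl group on the ring, with C5 as its inner carbon and C2 as its methylene end.

Barriers from the reactant at its lowest located minimum, in electronic energy, in the gas phase, on geometries optimised at B3LYP-D3(BJ)/def2-SVP.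

The barrier of this step: 45.2 kcal/mol at B3LYP-D3(BJ)/def2-SVP; 49.3 kcal/mol at ωB97M-V/def2-TZVP; the move, +4.1 kcal/mol.

Of its class 95 steps are computed alike: for them that move has a median of +4.6 kcal/mol, and eight of ten lie between +3.4 kcal/mol and +6.2 kcal/mol: this step lies inside that span.

In eight of ten or more of these steps the class's median, added to the barrier at B3LYP-D3(BJ)/def2-SVP, gave the barrier at ωB97M-V/def2-TZVP to within 1.6 kcal/mol: on a next step of the class computed alike allow for that much.

On this step itself 45.2 kcal/mol with the median added gives 49.8 kcal/mol, 0.5 kcal/mol from the 49.3 kcal/mol at ωB97M-V/def2-TZVP: within that allowance; taken as it is, the barrier at B3LYP-D3(BJ)/def2-SVP misses that at ωB97M-V/def2-TZVP by 4.1 kcal/mol; this step is itself among the 95 steps counted.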